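Let us put on the board what the forecaster could see, and what stayed hidden. It had the two reactants, `C[O:6][CH3:4]` and `N/[CH:8]=[CH:2]/O`, and the single product, `C[O:6][C@@H:2](O)[C@H:8](N)[CH3:4]`. It also had the bonds that change. It had no length, no bond order and no energy from any calculation.

We read the drawing ourselves before we retell anything. In the ether, O6 carries the methyl carbon C4. In the alkene partner, C8 bears the amino group and C2 bears the hydroxyl group. In the product, C4 sits on C8 and O6 sits on C2. So C4-C8 forms, O6-C2 forms, and C4-O6 breaks. The four reacting atoms C4, O6, C2 and C8 make a ring of four at the saddle point.

Now the forecaster's reasoning. The forecaster pictured a methyl group handed from oxygen to carbon inside that small ring. It reasoned that a carbon being handed over would want the bond it gives up and the bond it takes on roughly in line, and that a ring of four could offer no such arrangement. The forecaster judged the ether oxygen to be a poor leaving group, one that would get no help in departing. The forecaster expected the barrier to be very high for these reasons. The forecaster thought the amino and hydroxyl groups would give the step some polar character, but it expected that help to leave the awkward methyl transfer in place. For the geometry, the forecaster expected the breaking ether bond to be appreciably stretched, and it expected the forming carbon-carbon bond to be somewhat longer than that. The forecaster assumed that bond making and bond breaking would each be about equally advanced, so it expected a central transition state.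

Here we turn to the calculation.

The saddle point and the energies are the RGD1 data set's: electronic energies at B3LYP-D3/TZVP in the gas phase, each side as the set optimised it, each molecule on its own. The set assigned the saddle point to this reaction with a trained classifier and reports no path followed from it at a DFT level. Bond orders (Wiberg, IAO basis) and IAO charges are ours, at B3LYP-D3(BJ)/def2-SVP on the set's geometries.

We look at the ring itself. The calculation gives lengths of 2.51 Å for C4-C8 and 1.70 Å for O6-C2 and 1.95 Å for C4-O6 at the transition state. Between the two bonds to oxygen, O6-C2 at the transition state, 1.70 Å, is shorter than C4-O6, 1.95 Å. For the bond orders, the calculation gives a C4-O6 bond order of 0.46 at the transition state, and the bond order of O6-C2 at the transition state, 0.55, is larger than that of C4-C8, 0.40. The alkene bond in the ring shows a C2-C8 bond order of 1.26 at the transition state.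

How far has each bond come? On the carbon-carbon bond: C4-C8 has made 39% of its change in bond order. On the two bonds to oxygen: O6-C2 has made 58% of its change in bond order, and C4-O6 has made 53% of its change in bond order. The calculation's own comparison of these two says that at the transition state, O6-C2 and C4-O6 are about equally far along. Over the whole ring, the three forming and breaking bonds have made 50% of their change in bond order on average at the transition state, and the calculation gives a synchronicity of 0.89 at the transition state.

The charges tell us how the ring is polarised. The calculation puts a charge of -0.29 e on C4 at the transition state and a charge of -0.39 e on O6. On the alkene carbons it puts a charge of 0.21 e on C2 and a charge of -0.21 e on C8.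

Now the energies. The calculation gives a barrier above the separate reactants that comes to 74.4 kcal/mol. For the step as a whole it gives a reaction energy of -31.5 kcal/mol. For the way back it gives a 105.9 kcal/mol reverse barrier above the product.

We go through the forecast item by item. On the breaking ether bond: the blind forecast of 1.95 Å for C4-O6 at the transition state is exactly the calculated value and counts as a hit. On the forming carbon-carbon bond: the forecast of 2.15 Å for C4-C8 is 0.36 Å shorter than the calculated value. On the position of the saddle point: the blind forecast that the transition state would be central holds: this is a central transition state. On the barrier: the blind forecast of 56.0 kcal/mol for the barrier lies 18.4 kcal/mol under the calculated value.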